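Which bonds have to be made and broken in `C/[N+:7]([O-:8])=[CH:2]/c1ccc(F)cc1.[CH:1]#[CH:5]>>C[N:7]1[O:8][CH:5]=[CH:1][C@H:2]1c1ccc(F)cc1`? As drawn, from left to right, this step is a 1,3-dipolar cycloaddition of a nitrone to an alkyne.

Two bonds form, C2-C1 and O8-C5, and no bond breaks. C2-N7 drops from a double to a single bond, and C1-C5 drops from a triple to a double bond.

What are the two molecules that meet? The nitrone `C/[N+:7]([O-:8])=[CH:2]/c1ccc(F)cc1` holds the carbon C2, the nitrogen N7 and the oxygen O8 in a chain of three atoms, with a formal positive charge on N7 and a formal negative charge on O8. The alkyne `[CH:1]#[CH:5]` is the parent member, two carbons and two hydrogens.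

What sits at the reacting atoms? C2 carries one hydrogen and a phenyl ring with fluorine in the para position. N7 carries a methyl group. C1 and C5 carry one hydrogen each.

What does the product look like? In `C[N:7]1[O:8][CH:5]=[CH:1][C@H:2]1c1ccc(F)cc1` the atoms N7, O8, C5, C1 and C2 stand in a ring of five, and the molecule has no formal charges. C2 is drawn as a stereocentre, with one configuration.

The barriers told here are electronic energies, all at B3LYP-D3(BJ)/def2-SVP; the zero of every barrier is the separated molecules; nothing was optimised in a solvent model: the gas-phase geometries are kept, and the energy in such a model is computed on them as they are.

For this step the calculation gives a barrier of 11.8 kcal/mol in the gas phase and of 13.8 kcal/mol in a conductor-like polarizable continuum model of toluene; that makes a shift of +2.0 kcal/mol.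

With 474 steps of this class counted, the median shift of the barrier is +2.1 kcal/mol; eight of ten lie between +1.3 kcal/mol and +2.7 kcal/mol; this step, itself counted, lies within that span.

With a further step of the class in view, add 2.1 kcal/mol to the value in the gas phase, and the result estimates that step's barrier in the conductor-like model of toluene, in most cases within 0.8 kcal/mol, the farthest that the span runs from its median; such a margin leaves the continuum model's own error aside.

Taking this step as the case, 11.8 kcal/mol plus 2.1 kcal/mol is 13.9 kcal/mol; in the conductor-like model of toluene the calculation finds 13.8 kcal/mol; the gap, 0.1 kcal/mol, lies inside the margin; had nothing been added, 2.0 kcal/mol would lie between the two.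

How often such an estimate holds was counted on some computed cases of the class; for further cases it may hold less often.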